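What do you mean by the barrier of this step, when one saddle point can carry several numbers?

Start with the step as drawn and the groups on its reacting atoms: `O=[N+]([O-])c1cccc([N:1]=[N+:5]=[N-:2])c1.FC(F)C[C:8]#[CH:3]>>O=[N+]([O-])c1cccc(-[n:1]2[n:5][n:2][cH:3][c:8]2CC(F)F)c1`. N1 carries the nitrophenyl ring, whose nitro group stands meta to the azide. C8 is the internal alkyne carbon and carries the difluoroethyl chain, while C3 is the terminal alkyne carbon with its hydrogen. Two bonds form, N1-C8 and N2-C3. The product carries a five-membered ring of three nitrogens and two carbons.

The step drawn here, read from left to right, is a 1,3-dipolar cycloaddition of an azide to an alkyne.

From the structures one would expect the nitro group to make the azide moderately more electron-poor. The difluoroethyl chain should be mildly electron-withdrawing and should leave the two partners reasonably matched. The forecaster reasoned that the nitrophenyl ring and the difluoroethyl chain on neighbouring ring atoms would push the barrier up. The forecaster expected an ordinary uncatalysed barrier for alkyne carbons without activation. The forecaster reasoned that two pi bonds would give way to two new sigma bonds in a new ring. It expected a strongly negative reaction energy on that account.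

Before any energy, we need one convention: energies are given in electronic energy at ωB97M-V/def2-TZVP//B3LYP-D3(BJ)/def2-SVP in the gas phase and a barrier is counted from the separated molecules, unless something else is named. The climb comes out as a barrier that comes to 19.8 kcal/mol in electronic energy above the separated molecules at ωB97M-V/def2-TZVP//B3LYP-D3(BJ)/def2-SVP in the gas phase. The blind forecast of 22.5 kcal/mol for the barrier in electronic energy above the separated molecules at ωB97M-V/def2-TZVP//B3LYP-D3(BJ)/def2-SVP in the gas phase was 2.7 kcal/mol too high.

Now the starting point of the count. The two partners can also sit together as a complex, and that minimum at the reactant end of the path is a starting point of its own. The same saddle point then has a barrier that comes to 25.3 kcal/mol in electronic energy above the complex of the two partners at ωB97M-V/def2-TZVP//B3LYP-D3(BJ)/def2-SVP in the gas phase. Counted from the complex of the two partners the barrier in electronic energy at B3LYP-D3(BJ)/def2-SVP in the gas phase is 7.8 kcal/mol higher than counted from the separated molecules. The depth of the complex is no sharp number here: in a double-zeta basis close partners borrow each other's basis functions, and that lowers both the complex and the transition state by a few kcal/mol against the separated molecules.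

Next comes the question of the method, with the structures kept as they are.

Here are the four methods side by side: on the geometries optimised at B3LYP-D3(BJ)/def2-SVP, the saddle point's and those of the minima on both sides, the barrier in electronic energy above the separated molecules in the gas phase comes to 13.0 kcal/mol at B3LYP-D3(BJ)/def2-SVP, 23.1 kcal/mol at M06-2X/def2-TZVP, 19.2 kcal/mol at ωB97X-D/6-311+G(d,p) and 19.8 kcal/mol at ωB97M-V/def2-TZVP. Set against the method of the geometries, in electronic energy in the gas phase, the change from B3LYP-D3(BJ)/def2-SVP to M06-2X/def2-TZVP//B3LYP-D3(BJ)/def2-SVP raises the barrier, counted from the separated molecules, by 10.1 kcal/mol. Likewise, in electronic energy in the gas phase, the change from B3LYP-D3(BJ)/def2-SVP to ωB97X-D/6-311+G(d,p)//B3LYP-D3(BJ)/def2-SVP raises the barrier, counted from the separated molecules, by 6.2 kcal/mol.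

Solvent comes last. Going from the gas phase to a conductor-like polarizable continuum model of acetonitrile at B3LYP-D3(BJ)/def2-SVP, in electronic energy, raises the barrier, counted from the separated molecules, by 2.0 kcal/mol. With the other model of that solvent, going from the gas phase to the SMD (solvation model based on density) continuum model of acetonitrile at B3LYP-D3(BJ)/def2-SVP, in electronic energy, moves the barrier, counted from the separated molecules, by 0.8 kcal/mol: the two values count as about the same. Going from the gas phase to a conductor-like polarizable continuum model of toluene at B3LYP-D3(BJ)/def2-SVP, in electronic energy, raises the barrier, counted from the separated molecules, by 1.1 kcal/mol. For the second model of this solvent, going from the gas phase to the SMD (solvation model based on density) continuum model of toluene at B3LYP-D3(BJ)/def2-SVP, in electronic energy, moves the barrier, counted from the separated molecules, by 0.1 kcal/mol: the two values count as about the same.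

That leaves the place where the step leads.

The step has a reaction energy that comes to -70.3 kcal/mol in electronic energy between the separate, relaxed molecules of the two sides at ωB97M-V/def2-TZVP//B3LYP-D3(BJ)/def2-SVP in the gas phase. The blind forecast of -58.0 kcal/mol for the reaction energy in electronic energy between the separate, relaxed molecules of the two sides at ωB97M-V/def2-TZVP//B3LYP-D3(BJ)/def2-SVP in the gas phase was 12.3 kcal/mol too high. The path has a reaction energy that comes to -64.9 kcal/mol in electronic energy between the minima at the two ends of the path at ωB97M-V/def2-TZVP//B3LYP-D3(BJ)/def2-SVP in the gas phase. The geometry method gives a reaction energy that comes to -62.6 kcal/mol in electronic energy between the minima at the two ends of the path at B3LYP-D3(BJ)/def2-SVP in the gas phase.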